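In `[CH:3]#[N+:7][CH2-:5].C[C:4](C)=[CH2:1]>>C[C:4]1(C)[CH2:5][N:7]=[CH:3][CH2:1]1`, two bonds have to be made, C3-C1 and C5-C4, and no bond has to be broken outright. As drawn, from left to right, this step is a 1,3-dipolar cycloaddition of a nitrile ylide to an alkene. The ylide `[CH:3]#[N+:7][CH2-:5]` is a chain of three heavy atoms: C3 bears one hydrogen and is triple-bonded to N7, which carries the positive formal charge, and N7 is bonded to C5, a methylene carbon with the negative formal charge. The alkene `[CH2:1]=[C:4](C)C` is isobutene: C1 is its terminal methylene carbon, and C4, at the other end of the double bond, bears two methyl groups. The product `C[C:4]1(C)[CH2:1][CH:3]=[N:7][CH2:5]1` is a neutral five-membered cyclic imine. In it, C1-C4 drops to a single bond, and a double bond joins C3 to N7. The new bond C3-C1 links the hydrogen-bearing end of the ylide to the methylene end of the alkene, and the new bond C5-C4 links the methylene end of the ylide to the carbon with the two methyl groups. The energies are electronic, in the gas phase; only the level of the energy changes: the geometries are those of B3LYP-D3(BJ)/def2-SVP; by reaction energy is meant the difference between the separate, relaxed molecules of the two sides. From M06-2X/def2-TZVP to ωB97M-V/def2-TZVP this step's reaction energy goes from -71.2 kcal/mol to -74.6 kcal/mol: the reaction energy shifts by -3.4 kcal/mol. Among the 262 steps counted for this class, the median shift is -3.8 kcal/mol and eight of ten fall between -4.3 kcal/mol and -3.4 kcal/mol; among those counted, this step lies at the upper end of that span. For a further step in this class, the estimate of the reaction energy at ωB97M-V/def2-TZVP is the value at M06-2X/def2-TZVP less 3.8 kcal/mol, usually to within 0.5 kcal/mol, that span's farthest reach from its median; such a margin covers the move from one level to the other and says nothing of the error left at the second. For this step the rule yields -71.2 kcal/mol less 3.8 kcal/mol, that is -75.0 kcal/mol; the calculation at ωB97M-V/def2-TZVP has -74.6 kcal/mol, 0.4 kcal/mol away, inside the margin.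

How often such an estimate holds was counted on some computed cases of the class; for further cases it may hold less often.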